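`C[CH:2]=[N+:3]=[N-:6].C[C:9]#[C:1]C(F)(F)F`

Two bonds have to be made, C2-C1 and N6-C9, in the reaction as drawn: `C[CH:2]=[N+:3]=[N-:6].C[C:9]#[C:1]C(F)(F)F>>C[C@@H:2]1[N:3]=[N:6][C:9](C)=[C:1]1C(F)(F)F`. C2 is the carbon end of the diazo unit and carries a methyl group and a hydrogen; N3 stands in the middle with a formal plus charge, and N6 stands at the terminal position with a formal minus charge. In the alkyne, C9 carries a methyl group and C1 a trifluoromethyl group. C1 receives its new bond from C2, and C9 receives its new bond from N6. Nothing has to be broken outright: C2-N3 drops to a single bond, and C1-C9, a triple bond as drawn, drops to a double bond. C2, N3, N6, C9 and C1 then make a ring of five atoms, with N3 and N6 doubly bonded in the ring and both formal charges gone. C2 ends with four single bonds, to its methyl carbon, its hydrogen, N3 and C1. The methyl group on C9 and the trifluoromethyl group on C1 stay where they are, on the two carbons of the new ring double bond.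

The step drawn here, read from left to right, is a 1,3-dipolar cycloaddition of a diazo compound to an alkyne.

For the path itself, the setting, unless another is named: electronic energy, B3LYP-D3(BJ)/def2-SVP, the gas phase, with a barrier measured from the complex of the two partners. Likewise, charges are IAO charges and bond orders are Wiberg bond orders in the IAO basis. How far apart do C2 and C1 stand on the climb, and N6 and C9? In the calculation, the point at 25% of the stretch of the path in which the bonds change has an electronic energy at B3LYP-D3(BJ)/def2-SVP in the gas phase of 12.2 kcal/mol above the complex of the two partners, with 2.37 Å for C2-C1 (bond order 0.19), 2.43 Å for N6-C9 (0.17).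

Where does the transition state lie? The transition state lies at 33% of the stretch of the path in which the bonds change. And how high does it stand? The climb comes out as a barrier of 12.8 kcal/mol in electronic energy above the complex of the two partners at B3LYP-D3(BJ)/def2-SVP in the gas phase. Beside it stands a barrier of 14.1 kcal/mol in electronic energy above the complex of the two partners at ωB97M-V/def2-TZVP//B3LYP-D3(BJ)/def2-SVP in the gas phase.

How far have the two forming bonds come at the transition state? The two forming bonds have made 24% of their change in bond order at the transition state, on average: by that measure (under 40% early, over 60% late) it is early; where it lies on the way, in per cent of the stretch, is another measure. Along the path the bonds change in one stage.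

How far apart do the same atoms stand beyond the transition state, on the way to the ring? The calculation finds that the point at 49% of the stretch of the path in which the bonds change has an electronic energy at B3LYP-D3(BJ)/def2-SVP in the gas phase of 8.4 kcal/mol above the complex of the two partners, with 2.06 Å for C2-C1 (bond order 0.52), 2.17 Å for N6-C9 (0.44). At 49% of that stretch the path is not yet at its end: the energy there lies 61.3 kcal/mol above the minimum at the product end of the path. For the whole step, the calculation gives a reaction energy that comes to -52.9 kcal/mol in electronic energy between the minima at the two ends of the path at B3LYP-D3(BJ)/def2-SVP in the gas phase.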